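The forecaster thought first about which ends of the two molecules should meet. I write the step down and look at it myself: `Clc1ccccc1[C:10]([CH:9]=[C:6]=[O:1])=[O:3].CO[C:7]#[CH:8]>>CO[c:7]1[o:3][c:10](-c2ccccc2Cl)[cH:9][c:6](=[O:1])[cH:8]1`.

The step drawn here, read from left to right, is a [4+2] cycloaddition of an alpha-oxoketene with an alkyne to a 4H-pyran-4-one.

I fix the names now: partner A is `[O:1]=[C:6]=[CH:9][C:10](=[O:3])c1ccccc1Cl`, which bears O1, O3, C6, C9 and C10, and partner B is `[CH:8]#[C:7]OC`, which bears C7 and C8. I read the atoms one by one. C6 stands between C9 and O1, with a double bond to each. C10 bears O3 and the chlorophenyl ring. C7 bears the methoxy group, and C8 is the terminal carbon of the triple bond. Two bonds form, O3-C7 and C6-C8. In the product O1 stays on C6 as a carbonyl oxygen. O3 sits in the ring between C7 and C10. That much is plain from the drawing, so I commit to it.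

Now the forecaster's reasoning, step by step. The forecaster reasoned that C6 should be a strong electrophile. It argued that the cumulated carbonyl and the second carbonyl at C10 should both draw on that carbon. The forecaster reasoned that the methoxy group should push electron density through the triple bond onto C8. That should make C8 the nucleophilic end, and it should leave C7 poor in electrons. The forecaster expected the first contact to come between C6 and C8. It pictured charge building on C7 and on O3, and it expected O3-C7 to close only as the electron flow went on. The forecaster inferred that O3-C7 should still be a long electrostatic contact at the saddle point. It guessed one distance for each forming bond, and it guessed the longer distance for O3-C7.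

On the height of the climb, the forecaster argued that the acyl group should activate the ketene and the methoxy group should activate the alkyne. It concluded that the two partners should be well matched, and it guessed a figure for the barrier from the preformed complex. The forecaster reasoned that a strongly downhill step should have an early transition state. It expected only one bond to be substantially developed at that point.

I leave the expectations there and go to the structure of the saddle point.

The calculation finds a saddle point with a single imaginary frequency of 257i cm-1. Along the path the bonds change in one stage.

I start with the carbon-carbon contact. The optimised structure has a C6-C8 distance of 2.10 Å at the transition state. The forecast of 2.10 Å for C6-C8 came out exactly right, which counts as a hit.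

Next I take the contact to oxygen. Here the geometry gives an O3-C7 distance of 2.63 Å. The forecast of 2.70 Å for O3-C7 came out 0.07 Å too long, which counts as a hit.

Distances alone leave open how far each bond has come, so I turn to bond orders. Bond orders are Wiberg bond orders in the IAO basis and charges are IAO charges, at B3LYP-D3(BJ)/def2-SVP. I begin with the pair that form: the bond order of C6-C8 at the transition state, 0.31, is larger than that of O3-C7, 0.03. Then I look around the rest of the ring atoms and read a C10-C9 bond order of 1.20 at the transition state, an O3-C10 bond order of 1.64 and a C9-C6 bond order of 1.45. As for the motion at the saddle point, of the stretching of the two forming bonds in the imaginary mode, C6-C8 makes up 95%. In terms of sequence, along the path C6-C8 changes before O3-C7. I also note a synchronicity of 0.17 at the transition state. For the distance covered, C6-C8 has covered 28% of the way to its product bond order at the transition state, and O3-C7 has covered 3% of the way to its product bond order. The two forming bonds have made 15% of their change in bond order on average. The blind forecast that the transition state would be early holds: the saddle point is early.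

Energy comes last, and I need its convention settled. The level is ωB97M-V/def2-TZVP//B3LYP-D3(BJ)/def2-SVP in the gas phase and the energies are given in electronic energy, unless something else is named; a barrier is counted from the complex of the two partners. For the whole step the calculation gives a -62.9 kcal/mol reaction energy in electronic energy between the minima at the two ends of the path at ωB97M-V/def2-TZVP//B3LYP-D3(BJ)/def2-SVP in the gas phase. Now the frontier orbitals of the two partners. Partner B has the HOMO of partner B at -6.6 eV at B3LYP-D3(BJ)/def2-SVP, and partner A has the LUMO of partner A at -1.9 eV at B3LYP-D3(BJ)/def2-SVP. The gap from the HOMO of partner A to the LUMO of partner B at B3LYP-D3(BJ)/def2-SVP, 8.5 eV, is larger than the gap from the HOMO of partner B to the LUMO of partner A at B3LYP-D3(BJ)/def2-SVP, 4.7 eV.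

One question remains: how high is the climb? The barrier in electronic energy above the complex of the two partners in the gas phase, always with the saddle point and the minima on both sides as optimised at B3LYP-D3(BJ)/def2-SVP, comes to 11.4 kcal/mol at B3LYP-D3(BJ)/def2-SVP, 8.3 kcal/mol at B3LYP/6-31G(d), 13.6 kcal/mol at M06-2X/6-31G(d), 15.9 kcal/mol at M06-2X/def2-TZVP and 15.7 kcal/mol at ωB97M-V/def2-TZVP. The blind forecast of 12.0 kcal/mol for the barrier in electronic energy above the complex of the two partners at ωB97M-V/def2-TZVP//B3LYP-D3(BJ)/def2-SVP in the gas phase came out 3.7 kcal/mol too low.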